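In `C/[N:1]=[C:8](c1ccoc1)/[CH:2]=[CH:9]\[O:3][SiH:6](C)C>>C[N:1](/[C:8](c1ccoc1)=[CH:2]\[CH:9]=[O:3])[SiH:6](C)C`, the bond to be made is N1-Si6 and the bond to be broken is O3-Si6. The step drawn here, read from left to right, is a 1,5-shift of a silyl group from oxygen to nitrogen. The reactant is an imine that carries a silyl enol ether on its carbon. N1 bears a methyl group and is double-bonded to C8. C8 also bears C2 and a five-membered furan ring, joined through a ring carbon that is not adjacent to the ring oxygen. C2 and C9 each carry one hydrogen and share a double bond, across which C8 and O3 stand cis. O3 links C9 to Si6, and Si6 carries one hydrogen and two methyl groups. The product is an enamine and an aldehyde in one molecule. N1-C8 drops to a single bond, and N1 carries the methyl group, Si6 and C8. C8-C2 rises to a double bond, across which N1 and C9 stand cis. C2-C9 drops to a single bond. C9-O3 rises to a double bond, and C9 is the carbon of the aldehyde group. The energies are electronic, in the gas phase; the geometries come from B3LYP-D3(BJ)/def2-SVP and stay the same at both levels; each reaction energy is taken between the reactant and the product, each at its lowest located minimum. This step's reaction energy reads 2.0 kcal/mol at M06-2X/def2-TZVP and 0.4 kcal/mol at ωB97M-V/def2-TZVP: the reaction energy shifts by -1.6 kcal/mol. Among the 66 steps counted for this class, the shift has its median at -1.4 kcal/mol; -2.1 kcal/mol to -0.7 kcal/mol holds eight of ten; among those counted, this step lies inside that span. On a further step of the class, the class's rule gives that step's reaction energy at ωB97M-V/def2-TZVP as the one at M06-2X/def2-TZVP less 1.4 kcal/mol, with a margin of 0.7 kcal/mol, as far as that span reaches from the median; the margin tells how well the one level can stand in for the other in this class, not how accurate either is. For this step the rule yields 2.0 kcal/mol less 1.4 kcal/mol, that is 0.6 kcal/mol, where ωB97M-V/def2-TZVP gives 0.4 kcal/mol; the difference, 0.2 kcal/mol, is inside the margin.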